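`COC(=O)[N:2]=[N+:3]=[N-:9].COC(=O)C[C:1](C)=[CH2:8]`

Five atoms make up the ring in which the bonds change: N2, N3 and N9 of the azide `COC(=O)[N:2]=[N+:3]=[N-:9]`, and C1 and C8 of the alkene `COC(=O)C[C:1](C)=[CH2:8]`. The chain of three nitrogens has two different ends. N2 carries the methoxycarbonyl group, and N9 is the unsubstituted terminal atom. The two alkene carbons differ as well: C1 bears a methyl group and the arm with the ester, and C8 is a methylene end. Each end of the nitrogen chain must meet one carbon, and there are two ways of pairing them.

On the path named substituted carbon at substituted nitrogen, drawn as `COC(=O)[N:2]=[N+:3]=[N-:9].COC(=O)C[C:1](C)=[CH2:8]>>COC(=O)C[C@:1]1(C)[N:2](C(=O)OC)[N:3]=[N:9][CH2:8]1`, N2-C1 and N9-C8 form. The product, `COC(=O)C[C@@]1(C)CN=NN1C(=O)OC`, has the nitrogen with the methoxycarbonyl group bonded to the carbon with the methyl group, and the methylene carbon bonded to the unsubstituted ring nitrogen. On the path named substituted carbon at terminal nitrogen, drawn as `COC(=O)[N:2]=[N+:3]=[N-:9].COC(=O)C[C:1](C)=[CH2:8]>>COC(=O)C[C@@:1]1(C)[N:9]=[N:3][N:2](C(=O)OC)[CH2:8]1`, N2-C8 and N9-C1 form. Its product, `COC(=O)C[C@:1]1(C)[CH2:8][N:2](C(=O)OC)[N:3]=[N:9]1`, has the same two nitrogens joined to the opposite carbons. Each product holds a five-membered ring of three nitrogens and two carbons, and in each of them C1 is a ring carbon with four different substituents. On both paths C1-C8 drops to a single bond, and N2-N3 drops to a single bond.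

The fork leaves several matters open, and bond order serves to follow them. By bond order is meant the Wiberg bond order in the IAO basis, at B3LYP-D3(BJ)/def2-SVP. How far have the two new bonds come at each transition state? How high is each barrier? Do the two products differ in energy?

Take the pairing of N2 with C1. Its saddle point shows 2.24 Å for N2-C1 and 2.08 Å for N9-C8 at the transition state of the substituted carbon at substituted nitrogen path. In terms of progress, N2-C1 stands at 28% of its change in bond order, and N9-C8 stands at 41% of its change in bond order.

Now the pairing of N2 with C8. The optimised structure at this saddle point has 2.17 Å for N2-C8 and 2.17 Å for N9-C1 at the transition state of the substituted carbon at terminal nitrogen path. Here N2-C8 stands at 31% of its change in bond order, and N9-C1 stands at 34% of its change in bond order.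

With both saddle points described, their heights can be set side by side. What follows is electronic energy at ωB97M-V/def2-TZVP on geometries from B3LYP-D3(BJ)/def2-SVP in the gas phase, with each barrier counted from the separated molecules, wherever nothing else is named. Going from the substituted carbon at terminal nitrogen path to the substituted carbon at substituted nitrogen path lowers the barrier in electronic energy above the separated molecules at ωB97M-V/def2-TZVP//B3LYP-D3(BJ)/def2-SVP in the gas phase by 2.6 kcal/mol, from 21.6 kcal/mol to 19.0 kcal/mol. Between the two, the substituted carbon at substituted nitrogen path is favoured over the substituted carbon at terminal nitrogen path, of the paths computed.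

What sets the two transition states apart? A useful place to begin is their position along the path, where the transition state is early in both paths. The next question concerns the two forming bonds within each structure. For the pairing of N2 with C1, N9-C8 at the transition state of the substituted carbon at substituted nitrogen path, 2.08 Å, is shorter than N2-C1, 2.24 Å. For the pairing of N2 with C8, N2-C8 at the transition state of the substituted carbon at terminal nitrogen path, 2.17 Å, and N9-C1, 2.17 Å, are about the same.

The two products are the next matter. The reaction energy in electronic energy between the separate, relaxed molecules of the two sides at ωB97M-V/def2-TZVP//B3LYP-D3(BJ)/def2-SVP in the gas phase on the substituted carbon at terminal nitrogen path, -33.8 kcal/mol, and that on the substituted carbon at substituted nitrogen path, -34.0 kcal/mol, are about the same.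

One further comparison comes from the method that supplied the geometries. The barrier in electronic energy above the separated molecules at B3LYP-D3(BJ)/def2-SVP in the gas phase on the substituted carbon at terminal nitrogen path, 14.1 kcal/mol, is higher than that on the substituted carbon at substituted nitrogen path, 10.2 kcal/mol.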